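In `[CH:5]#[N+:8][S-:9].C[CH:4]=[O:3]>>C[C@@H:4]1[S:9][N:8]=[CH:5][O:3]1`, the bonds to be made are C5-O3 and S9-C4.

The step drawn here, read from left to right, is a 1,3-dipolar cycloaddition of a nitrile sulfide to a carbonyl group.

What are the two molecules on the reactant side? The nitrile sulfide `[CH:5]#[N+:8][S-:9]` has its carbon end at C5 and its sulfur end at S9, with a formal positive charge on N8 and a formal negative charge on S9. The other molecule, `C[CH:4]=[O:3]`, is acetaldehyde, whose carbonyl group is the double bond between C4 and O3.

What stands on the product side? One molecule, `C[C@H:4]1[O:3][CH:5]=[N:8][S:9]1`, stands there. It is a five-membered ring of O3, C5, N8, S9 and C4, and it carries no formal charges.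

Which bonds are gone? No bonded pair of atoms is parted. O3-C4 drops to a single bond, and C5-N8 is drawn triple on the reactant side and double on the product side.

What sits at the reacting atoms? C5 carries a hydrogen. C4 carries a methyl group and a hydrogen, and in the product it is a stereocentre, drawn in one configuration.

Throughout this class two molecules become one; both reaction energies are taken between the separate, relaxed molecules of the two sides, the reactant side's energy being taken off the product side's; a single level serves throughout, B3LYP-D3(BJ)/def2-SVP in the gas phase, for geometries and harmonic frequencies too; each species counts as an ideal gas at 1 atm, 298.15 K. A correction of +16.7 kcal/mol leads from this step's reaction energy of -35.6 kcal/mol in electronic energy to -18.9 kcal/mol in free energy. By itself the entropy term is +13.1 kcal/mol: of two molecules' translation and rotation only one molecule's is left in the product; the remaining +3.6 kcal/mol of the correction comes from zero-point energy and thermal enthalpy. Taking every class together, over 22,021 computed steps in which two molecules become one, none larger than 28 non-hydrogen atoms, the correction has a median of +18.1 kcal/mol, and four in five lie between +16.1 kcal/mol and +19.7 kcal/mol; for a step whose class is not counted, that gives: electronic reaction energy plus 18.1 kcal/mol, margin 2.0 kcal/mol. The margin is too narrow for some kinds of joining, though, whose correction is only about 15 kcal/mol. The 63 steps counted for this class have their median correction at +17.1 kcal/mol, and four in five of the corrections lie between +15.7 kcal/mol and +18.1 kcal/mol; this step's own correction lies inside that range. The reaction energy in free energy of a further step of this class is estimated by its electronic reaction energy plus 17.1 kcal/mol, the margin being 1.4 kcal/mol, as far as that range reaches from the median; the two margins come from how far the corrections scatter; the error of the level itself is in neither. Worked on this step, the rule by the count of molecules gives -17.5 kcal/mol; computed: -18.9 kcal/mol; 1.4 kcal/mol apart, inside the count's margin of 2.0 kcal/mol. The class's rule on this step: -35.6 kcal/mol plus 17.1 kcal/mol gives -18.5 kcal/mol, 0.4 kcal/mol from the computed -18.9 kcal/mol, inside the class's margin of 1.4 kcal/mol; of the two the class's rule lands nearer.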